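`C[CH3:6].C[C:1](N)(N)[CH:5]=O`

The ring of atoms in which the bonds change has four members at the saddle point, C1, C5, C6 and H6, and the reaction is `C[CH3:6].C[C:1](N)(N)[CH:5]=O>>C[CH:1](N)N.C[CH2:6][CH:5]=O`. What changes in this step is this: a carbon-carbon bond forms, a carbon-hydrogen bond forms, a carbon-carbon bond breaks and a carbon-hydrogen bond breaks; the class of this step holds steps that start from two molecules, taken from a public data set and computed anew, that share one pattern of such changes with it. The class takes in which changing bonds share an atom and leaves out all else in a structure; in size the members go up to 10 non-hydrogen atoms.

One molecule, `C[CH3:6]`, is ethane. Its reacting carbon C6 carries a methyl group and three hydrogens, and H6 is one of those three. The other molecule, `C[C:1](N)(N)[CH:5]=O`, is an aldehyde with three carbons in its chain. C1, the middle carbon, carries a methyl group, two amino groups and C5, and it has no hydrogen of its own. C5 is the aldehyde carbon, with a double bond to oxygen, one hydrogen and its single bond to C1.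

Two bonds break: C1-C5, which joins the aldehyde carbon to the carbon with the amino groups, and C6-H6, on ethane. Two bonds form, and these make the products. C5-C6 forms, which puts an ethyl group on the aldehyde carbon in `C[CH2:6][CH:5]=O`, propanal. C1-H6 forms, which gives C1 a hydrogen in place of the aldehyde group in `CC(N)N`, a diamine.

In this class two molecules meet at the saddle point; its barriers here are measured from the separated molecules, at B3LYP-D3(BJ)/def2-SVP, on that level's own geometries and harmonic frequencies, each gas ideal at 1 atm, 298.15 K. The Gibbs free energy of activation is the electronic barrier plus the changes in zero-point energy and thermal enthalpy, plus the entropy term, which is minus the temperature times the change in entropy. In electronic energy the barrier is 74.6 kcal/mol, in free energy 84.0 kcal/mol: this step's correction comes to +9.4 kcal/mol. +10.5 kcal/mol is the entropy term by itself: where two molecules moved and turned freely, one unit does so at the saddle point, and the rest has become vibration. +9.8 kcal/mol is the median correction over 85 of the class's steps, and +8.4 kcal/mol to +11.1 kcal/mol holds four in five of them; the step told here lies inside that range. An estimate for a further step of the class: its electronic barrier and 9.8 kcal/mol on top, give or take 1.4 kcal/mol; at least four counted steps in five bear that out. Tried on this step: 74.6 kcal/mol and 9.8 kcal/mol add up to 84.4 kcal/mol; the calculation gives 84.0 kcal/mol: 0.4 kcal/mol off, inside the margin.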